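`C[C:6]1(C)[C:1](=O)[O:8][C@@H:3]1c1ccncc1>>C[C:6](C)=[CH:3]c1ccncc1.O=[C:1]=[O:8]`

`C[C:6]1(C)[C:1](=O)[O:8][C@@H:3]1C1OCCO1>>C[C:6](C)=[CH:3]C1OCCO1.O=[C:1]=[O:8]`

The two reactions drawn here belong to one class: read from left to right, each is a loss of carbon dioxide from a beta-lactone ([2+2] cycloreversion to an alkene).

Same in both reactions: a four-membered ring of C1, O8, C3 and C6. C1 is the lactone carbonyl carbon and keeps its exocyclic oxygen, O8 is the ring oxygen, C6 carries two methyl groups, and C3 carries one hydrogen plus the group that varies. The bond changes are shared too. Two ring bonds break, C6-C1 and C3-O8, and the ring comes apart into two separate molecules. As drawn, no bond forms between atoms that were unbonded. The other two ring bonds stay: C6-C3 rises to a double bond, and O8-C1 rises to a double bond. The one group changed sits on C3, an atom that loses a bond. In the 4-pyridyl member it is a six-membered ring with one nitrogen, joined to C3 through the carbon opposite that nitrogen. In the 1,3-dioxolan-2-yl member it is a five-membered ring with two oxygens, joined to C3 through the carbon between those oxygens. Each reaction gives carbon dioxide, built from C1, O8 and the carbonyl oxygen. The other product is a trisubstituted alkene: its C6 end carries the two methyl groups, its C3 end the hydrogen and that member's group.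

A barrier means, for both members, the height above the reactant at its lowest located minimum; each structure is the one optimised in the gas phase, with the solvent model added by a single-point calculation; all barriers here are electronic energies from one level, B3LYP-D3(BJ)/def2-SVP; at 1.0 kcal/mol or less a gap counts as too close to call.

In the gas phase the calculation gives 39.3 kcal/mol for the 4-pyridyl member and 38.9 kcal/mol for the 1,3-dioxolan-2-yl member: the two lie 0.4 kcal/mol apart, too close to call.

The barriers in a conductor-like polarizable continuum model of acetonitrile are 36.5 kcal/mol for the 4-pyridyl member and 38.0 kcal/mol for the 1,3-dioxolan-2-yl member; the gap is 1.5 kcal/mol, and the lower barrier is the 4-pyridyl member's.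

Set against the gas phase, the conductor-like model of acetonitrile moves the 4-pyridyl member's barrier by -2.8 kcal/mol and the 1,3-dioxolan-2-yl member's by -0.9 kcal/mol: the gap (the 1,3-dioxolan-2-yl member's barrier less the 4-pyridyl member's) goes from -0.4 kcal/mol to +1.5 kcal/mol and so moves by 1.9 kcal/mol.

For the 196 pairs counted in this class, which 106 reactions make up, a single barrier moves by a median of 4.3 kcal/mol, the gap of a pair by a median of 1.4 kcal/mol, signs left aside; eight of ten gaps stay within 3.1 kcal/mol; the order that is called in the gas phase, in 151 pairs, stands in the conductor-like model of acetonitrile in 140, is turned round in none and is too close to call in 11; this pair is among those counted.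

For a further pair of this class, the gap in the conductor-like model of acetonitrile is estimated as the gap in the gas phase, plus or minus 3.1 kcal/mol in eight cases of ten; a single barrier is another matter: its median move, 4.3 kcal/mol, is at least twice the gap's, 1.4 kcal/mol; these numbers leave aside how near the continuum model comes to the truth.

For this pair the gap's move is 1.9 kcal/mol: within the 3.1 kcal/mol that covers eight cases of ten; too close to call in the gas phase, the pair's order is called in the conductor-like model of acetonitrile: the 4-pyridyl member has the lower barrier.

How often such an estimate holds was counted on some computed cases of the class; for further cases it may hold less often.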